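The bonds to make and break, by the labels in `C1CO[B:7]([CH2:4][CH:3]=[CH2:2])O1.C[CH:5]=[O:9]>>C[C@@H:5]([CH2:2][CH:3]=[CH2:4])[O:9][B:7]1OCCO1`: C2-C5 and B7-O9 are new, and C4-B7 is gone.

As drawn, from left to right, this step is an allylboration of an aldehyde.

Left side, first molecule: `[CH2:2]=[CH:3][CH2:4][B:7]1OCCO1`. B7 is a member of a five-membered ring, bonded to two ring oxygens, and those oxygens are joined through two methylene carbons. The third group on B7 is an allyl group, attached through the methylene carbon C4. Along that chain comes C3, carrying one hydrogen, then C2, a methylene end double-bonded to C3.

Left side, second molecule: acetaldehyde, `C[CH:5]=[O:9]`. C5 carries a methyl group and one hydrogen and is double-bonded to O9.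

Right side, one molecule: `[CH2:4]=[CH:3][CH2:2][C@H:5](C)[O:9][B:7]1OCCO1`. The allyl group is now attached through its other end, C2. C2-C3 drops to a single bond, and C3-C4 rises to a double bond, leaving C4 as the methylene end. O9-C5 drops to a single bond. C5 has four different groups (methyl, hydrogen, O9 and C2), which makes it a stereocentre, with the configuration as drawn. B7 has three oxygens around it: the two of the ring and O9.

Both levels are run on one set of geometries, from B3LYP-D3(BJ)/def2-SVP; by reaction energy is meant the difference between the separate, relaxed molecules of the two sides; electronic energies in the gas phase are used throughout. At B3LYP-D3(BJ)/def2-SVP this step's reaction energy is -43.6 kcal/mol; at ωB97M-V/def2-TZVP it is -41.6 kcal/mol: a shift of +2.0 kcal/mol. Among the 98 steps counted for this class, shifts run from +0.6 kcal/mol to +2.9 kcal/mol in eight cases of ten, with a median of +2.0 kcal/mol; among those counted, this step lies inside that span. With a further step of this class in hand, add 2.0 kcal/mol to the value at B3LYP-D3(BJ)/def2-SVP, and the result estimates its reaction energy at ωB97M-V/def2-TZVP, give or take 1.4 kcal/mol, as far as that span reaches from the median; it is the shift's spread that the margin measures: how near either level comes to the true value is another matter. Worked on this step, -43.6 kcal/mol plus 2.0 kcal/mol makes -41.6 kcal/mol: the value at ωB97M-V/def2-TZVP, to the tenth.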